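`CC(=O)[C:8]#[N+:5][N-:9]C.Fc1ccc([C:3]#[CH:7])cc1`

Which bonds have to be made and broken, and between which of the labelled atoms C3, C7, C8, N5 and N9, in `CC(=O)[C:8]#[N+:5][N-:9]C.Fc1ccc([C:3]#[CH:7])cc1>>CC(=O)[c:8]1[n:5][n:9](C)[c:3](-c2ccc(F)cc2)[cH:7]1`?

As drawn, from left to right, this step is a 1,3-dipolar cycloaddition of a nitrile imine to an alkyne.

What are the molecules on the two sides? On the left stand two: the nitrile imine `C[N-:9][N+:5]#[C:8]C(C)=O` and the terminal alkyne `C#Cc1ccc(F)cc1`. On the right stands one, the pyrazole `CC(=O)[c:8]1[cH:7][c:3](-c2ccc(F)cc2)[n:9](C)[n:5]1`. The nitrile imine is an open chain of three atoms, C8, N5 and N9, drawn with a positive charge on N5 and a negative charge on N9. The pyrazole carries no formal charge.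

Which bonds are new? C8-C7 forms between the carbon end of the nitrile imine and the alkyne carbon that bears hydrogen. N9-C3 forms between the nitrogen end and the alkyne carbon that bears the aryl ring. These two new bonds close a five-membered ring of N9, N5, C8, C7 and C3.

Which bonds are gone? None of the atom pairs joined on the left is parted on the right. Two triple bonds are gone as such: C8-N5 drops to a double bond in a drawing of the ring with localised bonds, and C7-C3 drops to a double bond in the same drawing.

What sits at the reacting atoms? C8 bears an acetyl group and N9 a methyl group. C3 bears a para-fluorophenyl group and C7 a hydrogen. In the ring, the methyl group and the para-fluorophenyl group stand on adjacent atoms, N9 and C3; the acetyl group stands on C8, with C7 between C8 and C3.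

Throughout this class two molecules become one; the geometries, the harmonic frequencies and the energies all come from one level, B3LYP-D3(BJ)/def2-SVP in the gas phase; both reaction energies are differences between the separate, relaxed molecules of the two sides, product side less reactant side; 298.15 K, every species an ideal gas at 1 atm. This step's reaction energy: -112.7 kcal/mol in electronic energy, -92.1 kcal/mol in free energy; the correction is +20.6 kcal/mol. Two molecules end as one, so free motion has turned into vibration: the entropy term alone comes to +16.2 kcal/mol; the rest of the correction, +4.4 kcal/mol, is zero-point energy and thermal enthalpy. Whatever the class, over 22,021 computed steps in which two molecules become one, the largest with 28 non-hydrogen atoms, the correction has a median of +18.1 kcal/mol, and four in five lie between +16.1 kcal/mol and +19.7 kcal/mol; for a similar step of a class not counted here: add 18.1 kcal/mol to its electronic reaction energy; margin 2.0 kcal/mol. The margin is too narrow for some kinds of joining, though, whose correction is only about 15 kcal/mol. Narrowed to this class (384 counted steps) the median correction is +20.0 kcal/mol and four in five fall between +18.5 kcal/mol and +21.5 kcal/mol; this step lies inside that range. The finer rule puts the reaction energy in free energy of a further step of the class at its electronic reaction energy plus 20.0 kcal/mol, margin 1.5 kcal/mol, that range's farthest reach from its median; what the margin covers is the correction's spread, not the error of a reaction energy. For this step the coarser estimate is -94.6 kcal/mol, the computed value -92.1 kcal/mol: 2.5 kcal/mol away, outside the coarser rule's margin of 2.0 kcal/mol. The class's rule on this step: -112.7 kcal/mol plus 20.0 kcal/mol gives -92.7 kcal/mol, 0.6 kcal/mol from the computed -92.1 kcal/mol, inside the class's margin of 1.5 kcal/mol; the nearer estimate is the class's.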